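The question is what barrier this step has in two calculations on one set of geometries, where the gap between them stands among the steps of its class, and what allowance it gives for a next step of the class. The reaction as drawn is `[H]/N=[C:7](C)\[C:9](C)=N\[H].C[NH:4]N>>[H]/N=[C:9](\C)[N:4](C)N.[H]/N=[CH:7]/C`: C7 and C9 are bonded to each other, each bears a methyl group and an imine nitrogen that carries a hydrogen, and N4 bears a methyl group, an amino group and H4. A carbon-hydrogen bond forms, a carbon-nitrogen bond forms, a carbon-carbon bond breaks and a hydrogen-nitrogen bond breaks: this pattern the step shares with the other members of its class, steps that start from two molecules, all from a public data set, all recomputed alike. In the steps of one class the same bonds change and the same ones share an atom; the members have at most 10 non-hydrogen atoms. The diimine `[H]/N=[C:7](C)\[C:9](C)=N\[H]` meets methylhydrazine `C[NH:4]N` at N4, the nitrogen that bears the methyl group. On the diimine side C7-C9 breaks, and on the hydrazine side N4-H4 breaks. N4-C9 forms between the hydrazine nitrogen and one imine carbon, and H4-C7 forms between the hydrogen and the other imine carbon. At the saddle point the reacting atoms H4, N4, C9 and C7 form a ring of four atoms. The diimine ends up split into two molecules: in `[H]/N=[C:9](\C)[N:4](C)N` C9 now bears N4 in place of C7, and in `[H]/N=[CH:7]/C` C7 now bears the former H4 in place of C9. Barriers from the separated molecules, in electronic energy, in the gas phase, on geometries optimised at B3LYP-D3(BJ)/def2-SVP. This step's barrier reads 69.5 kcal/mol at B3LYP/def2-SVP and 62.1 kcal/mol at B3LYP-D3(BJ)/def2-SVP, a move by -7.4 kcal/mol. That move has a median of -6.2 kcal/mol in its class (90 steps computed alike) and runs from -7.7 kcal/mol to -4.5 kcal/mol in eight of ten: this step lies inside that span. For a next step of this class computed alike, add the class's median to its barrier at B3LYP/def2-SVP and allow 1.7 kcal/mol either way for the barrier at B3LYP-D3(BJ)/def2-SVP: eight of ten or more of the counted steps lay inside. This step's own barriers, 69.5 kcal/mol at B3LYP/def2-SVP and 62.1 kcal/mol at B3LYP-D3(BJ)/def2-SVP, differ by 7.4 kcal/mol; the sum with the median, 63.3 kcal/mol, is 1.2 kcal/mol off, within the allowance. This step belongs to the 90 steps counted.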